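The forecaster pictured the step as an acetyl group migrating within one molecule through a small cyclic arrangement of carbon atoms. It reasoned that a migrating carbon bridging two centres at once should carry a cost. The forecaster thought that the ketene carbon would take up the migrating group with small distortion. It reasoned that the amino group on the carbon giving up the acetyl group would soften the electron deficiency developing there, and that the second amino group would feed the same frame. The forecaster argued that the carbonyl carbon of the migrating group could accept density from the breaking bond, so that the barrier should be reduced by polar character. The forecaster judged the conjugated product to be much more stable than the ketene, so the transition state was expected to be early. The breaking bond was expected to be only moderately stretched, and the forming bond was expected to be the longer of the two.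

The structures themselves fix the bookkeeping. The reactant is `C[C:2](=O)[C@@H:8](N)[C:6](N)=[C:7]=O` and the product is `C[C:2](=O)[C:7](=O)/[C:6](N)=[CH:8]\N`. In the reactant the acetyl carbon C2 is bonded to C8, which also bears an amino group and a hydrogen. C8 is bonded to C6, which bears the second amino group and is doubly bonded to the ketene carbon C7. Between the two drawn structures C2-C8 breaks and C7-C2 forms. C7-C6 drops to a single bond, and C6-C8 rises to a double bond. The reacting atoms C2, C8, C6 and C7 form a ring of four atoms at the transition state. In the product C7 is a ketone carbon standing between C2 and C6.

The geometry of the saddle point comes next. The calculation gives lengths of 2.26 Å for C2-C8 and 2.02 Å for C7-C2 at the transition state. The electronic description needs a convention: charges are IAO charges and bond orders are Wiberg bond orders in the IAO basis, at B3LYP-D3(BJ)/def2-SVP on the data set's geometries. For the migrating carbon's contacts the calculation gives C2-C8 with a bond order of 0.29 at the transition state and C7-C2 with a bond order of 0.38. The remaining sides of the ring appear as C7-C6 with a bond order of 1.51 and C6-C8 with a bond order of 1.02. On each bond's share of its change: C2-C8 has made 70% of its change in bond order, and C7-C2 has made 41% of its change in bond order. As an average, the two forming and breaking bonds have made 55% of their change in bond order on average. The carbon atoms of the migration appear as C2 with a charge of 0.25 e, C7 with a charge of 0.28 e and C8 with a charge of 0.05 e.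

The question of height remains, and it needs a convention as well: what follows is electronic energy at B3LYP-D3/TZVP in the gas phase wherever nothing else is named, with each barrier counted from the reactant as the data set optimised it on its own. The RGD1 data set reports no path followed from this saddle point at a DFT level; it assigned the saddle point to this reaction with a trained classifier; the energies, at B3LYP-D3/TZVP, are the set's own, and the bond orders and charges are ours, at B3LYP-D3(BJ)/def2-SVP on the set's geometries. The data set lists this step in the opposite direction: the side told here as the reactant is the one that it lists as the product, and the barrier told here is counted from the data set's own energies of the saddle point and of that side. For the migration the calculation gives a 44.5 kcal/mol barrier in electronic energy at B3LYP-D3/TZVP in the gas phase (above the reactant as the data set optimised it on its own). The balance between the two sides comes out as a -21.5 kcal/mol reaction energy in electronic energy at B3LYP-D3/TZVP in the gas phase (between the molecules of the two sides, each as the data set optimised it on its own). For the back reaction the calculation gives a 66.0 kcal/mol reverse barrier in electronic energy at B3LYP-D3/TZVP in the gas phase (above the product as the data set optimised it on its own).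

The verdicts can now be set out item by item. On the barrier: the blind forecast of 30.0 kcal/mol for the barrier in electronic energy at B3LYP-D3/TZVP in the gas phase (above the reactant as the data set optimised it on its own) was 14.5 kcal/mol too low. On the breaking bond: the blind forecast of 2.05 Å for C2-C8 at the transition state was 0.21 Å too short. On the forming bond: the forecast of 2.25 Å for C7-C2 was 0.23 Å too long. On the position of the saddle point: the blind forecast that the transition state would be early does not hold: this is a central transition state.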